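`Cc1ccc(-[c:9]2[n:5][s:4][c:6](=O)[o:7]2)o1>>Cc1ccc([C:9]#[N+:5][S-:4])o1.O=[C:6]=[O:7]`

`O=[c:6]1[o:7][c:9](-c2ccc(-c3cc(F)cc(F)c3)o2)[n:5][s:4]1>>O=[C:6]=[O:7].Fc1cc(F)cc(-c2ccc([C:9]#[N+:5][S-:4])o2)c1`

The two reactions drawn here belong to one class: read from left to right, each is a loss of carbon dioxide from a 1,3,4-oxathiazol-2-one to a nitrile sulfide.

Note to self, the single change: the methyl member has a methyl group where the 3,5-difluorophenyl member has a 3,5-difluorophenyl group, and the rest of the two drawings is identical. Apart from the changed group, each reactant is built from two rings joined by one single bond. The reacting ring has five atoms: C9, N5, S4, C6 and O7, in that order around the ring, with O7 closing back onto C9. C6 also carries a carbonyl oxygen outside the ring, and S4 sits between N5 and C6. C9 carries the second ring, a furan, through a furan carbon next to the furan oxygen. The changed group stands on the other furan carbon next to that oxygen. That puts it further off: it is neither on a reacting atom nor next to one, and the path from C9 to the group through the furan oxygen passes three furan atoms. In both members two bonds break, C9-O7 and S4-C6, and no new bond forms between atoms that were unconnected. C6-O7 rises to a double bond, and C6 leaves with O7 and its carbonyl oxygen as carbon dioxide. The other product is the nitrile sulfide: C9 is triply bonded to N5, which has a formal positive charge, and S4 is the terminal atom, with a formal negative charge. The furan and the changed group stay attached to C9 as drawn.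

Either member's barrier starts from the reactant at its lowest located minimum; both levels use one set of geometries, optimised at B3LYP-D3(BJ)/def2-SVP; two barriers that lie 1.0 kcal/mol or less apart count as too close to call; electronic energy and the gas phase apply to every barrier here.

The barriers at M06-2X/def2-TZVP are 41.6 kcal/mol for the methyl member and 42.8 kcal/mol for the 3,5-difluorophenyl member: the two lie 1.2 kcal/mol apart, and the methyl member has the lower barrier.

At ωB97M-V/def2-TZVP one finds a barrier of 42.3 kcal/mol for the methyl member and of 43.9 kcal/mol for the 3,5-difluorophenyl member, a gap of 1.6 kcal/mol with the methyl member as the lower.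

Between M06-2X/def2-TZVP and ωB97M-V/def2-TZVP the two barriers move by +0.7 kcal/mol (the methyl member) and +1.1 kcal/mol (the 3,5-difluorophenyl member); the 3,5-difluorophenyl member's barrier less the methyl member's makes a gap of +1.2 kcal/mol before the change and of +1.6 kcal/mol after, a move of 0.4 kcal/mol.

With 189 pairs of 157 reactions of this class counted, the same change of level moves a barrier by 1.1 kcal/mol in the median and a pair's gap by 0.1 kcal/mol, sizes without sign; eight of ten gaps move by 0.3 kcal/mol or less; the order that is called at M06-2X/def2-TZVP, in 97 pairs, stands at ωB97M-V/def2-TZVP in 96, is turned round in none and is too close to call in 1; this pair is one of those counted.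

Turning to a further pair of the class, the gap at M06-2X/def2-TZVP carries over to ωB97M-V/def2-TZVP as it is, within 0.3 kcal/mol in eight cases of ten; against a gap's 0.1 kcal/mol, a barrier's own median move is 1.1 kcal/mol: twice as much or more; none of these numbers says how accurate either level is.

Worked on this pair: a move of 0.4 kcal/mol, beyond the allowance of 0.3 kcal/mol; the order of the two holds, with the methyl member the lower at M06-2X/def2-TZVP as at ωB97M-V/def2-TZVP.

How often such an estimate holds was counted on some computed cases of the class; for further cases it may hold less often.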